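The groups on the reacting atoms can be read straight off the drawing of the reaction, `C/[C:7]([C:5](=[O:2])[O:4]O)=[CH:1]\N>>C[C:7](=[C:5]=[O:2])[CH:1](N)[O:4]O`. The class of this step gathers steps that start from one molecule, drawn from two public data sets and recomputed alike, in each of which, as here, a carbon-oxygen bond forms, a carbon-oxygen bond breaks, a carbon-carbon single bond becomes a double bond and a carbon-carbon double bond becomes a single bond. Membership goes by the changing bonds and by which of them share an atom, not by what else the molecule bears; the largest member has 10 non-hydrogen atoms. The reactant `C/[C:7](=[CH:1]\N)[C:5](=[O:2])[O:4]O` is a peroxy acid whose carbon C5 is attached to C7, one end of the carbon-carbon double bond C7-C1. C7 bears a methyl group besides C5, and C1 bears one hydrogen and an amino group. C5 carries the carbonyl oxygen O2 and the peroxy oxygen O4, and O4 in turn bears a hydroxyl group. C1-O4 forms and C5-O4 breaks in the same step, and the hydroperoxy unit, O4 with its hydroxyl group, passes from C5 to C1. C7-C1 drops to a single bond and C5-C7 rises to a double bond. At the saddle point four of the five labelled atoms form a ring, and O2 lies outside it. The product `C[C:7](=[C:5]=[O:2])[CH:1](N)[O:4]O` is a ketene, with C5 doubly bonded to C7 and to O2, and C1 now bears a hydrogen, the amino group and the hydroperoxy group. On geometries from B3LYP-D3(BJ)/def2-SVP throughout: electronic energies in the gas phase, with barriers from the minimum at the reactant end of the path. From B3LYP/def2-SVP to B3LYP-D3(BJ)/def2-SVP this step's barrier goes from 51.0 kcal/mol to 50.5 kcal/mol: by -0.5 kcal/mol. Among the 302 steps of its class computed alike the median move is -0.4 kcal/mol; between -1.1 kcal/mol and +0.2 kcal/mol lie eight of ten: this step lies inside that span. In the median the class hardly moves, by -0.4 kcal/mol: what matters is the allowance; for a next step of this class computed alike, add the class's median to its barrier at B3LYP/def2-SVP and allow 0.7 kcal/mol either way for the barrier at B3LYP-D3(BJ)/def2-SVP: eight of ten or more of the counted steps lay inside. With nothing added this step's barriers at B3LYP/def2-SVP and at B3LYP-D3(BJ)/def2-SVP lie 0.5 kcal/mol apart; adding the median gives 50.6 kcal/mol and leaves 0.1 kcal/mol: within the allowance. This step belongs to the 302 steps counted.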